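`C/C=[CH:2]\[NH:8][NH:4][CH:5]=O`

I list the bonds. C5-C2 forms. N4-C5 breaks. N8-C2 breaks. That is the whole ledger of made and broken bonds, read from `C/C=[CH:2]\[NH:8][NH:4][CH:5]=O>>C/C=[CH:2]\[CH:5]=O.[H]/[N:4]=[N:8]/[H]`.

Now the groups. In the reactant `C/C=[CH:2]\[NH:8][NH:4][CH:5]=O`, C2 is an alkene carbon. Its neighbour in the double bond carries a methyl group. C2 is bonded to N8, N8 to N4, and N4 to C5, the formyl carbon with its oxygen. Each nitrogen carries one hydrogen. So C2, N8, N4 and C5 sit in a chain, and the two carbons at its tips must join while the two nitrogens leave as one unit. The nitrogens keep their hydrogens. The products are the unsaturated aldehyde `C/C=C\C=O` and `[H]/[N:4]=[N:8]/[H]`, where N4-N8 rises to a double bond.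

The reacting atoms close a ring of four at the saddle point. I note my questions. How close are the two carbons there? Which of the two carbon-nitrogen contacts is stretched further? How does the new bond compare with the breaking ones in progress? What does all this cost?

The saddle point and the energies are the RGD1 data set's: electronic energies at B3LYP-D3/TZVP in the gas phase, each side as the set optimised it, each molecule on its own. The set assigned the saddle point to this reaction with a trained classifier and reports no path followed from it at a DFT level. Bond orders (Wiberg, IAO basis) and IAO charges are ours, at B3LYP-D3(BJ)/def2-SVP on the set's geometries.

I take geometry to begin with. The optimised saddle point has a C5-C2 distance of 1.75 Å at the transition state. For the two carbon-nitrogen contacts, N8-C2 at the transition state, 1.93 Å, is longer than N4-C5, 1.65 Å. The bond orders tell me the same pair from another side: the bond order of N4-C5 at the transition state, 0.68, is larger than that of N8-C2, 0.46. Between the nitrogens I find an N4-N8 bond order of 1.28 at the transition state.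

Next, progress. C5-C2 has made 61% of its change in bond order, and N4-C5 has made 44% of its change in bond order. For the third bond, N8-C2 has made 57% of its change in bond order. Comparing the new bond with the formyl-side break: C5-C2 is further along than N4-C5 at the transition state. Where does the saddle point lie overall? The three forming and breaking bonds have made 54% of their change in bond order on average at the transition state, and the transition state is central.

Now the energies. The four-membered arrangement comes with a barrier above the reactant that comes to 98.0 kcal/mol. How do the two sides compare? The computed balance is a 38.1 kcal/mol reaction energy. For the way back, aldehyde and diazene face a reverse barrier of 59.9 kcal/mol above the separate products.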